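I begin with what the forecaster could see. It had the structures, the bonds that change, the level, the medium and the question. It had no number of the calculation. I write the step down as it saw it: `[F:2][C:3][F:6].c1ccc(O[C:5]#[C:7]c2ccccc2)cc1>>c1ccc(O[C:5]2=[C:7](c3ccccc3)[C@@:3]2([F:2])[F:6])cc1`.

The step drawn here, read from left to right, is an addition of a singlet carbene to an alkyne (a cyclopropene forms).

Partner A is `[F:2][C:3][F:6]`, which bears F2, C3 and F6, and partner B is `[C:5](#[C:7]c1ccccc1)Oc1ccccc1`, which bears C5 and C7.

I read the drawing before anything else. C3 bears F2 and F6 and nothing more. C5 and C7 are joined by a triple bond. C5 bears an oxygen, and that oxygen bears a phenyl ring. C7 bears a phenyl ring directly. Two bonds form, C3-C5 and C3-C7. A three-membered ring closes through C3, C5 and C7, and the drawn product keeps a double bond between C5 and C7. That much is certain from the structures alone.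

Now the forecaster's line of thought. The forecaster reasoned that the fluorine lone pairs would feed the empty p orbital of partner A. It thought that this would make partner A a sluggish carbene. The forecaster judged that a triple bond would also be a poor acceptor for a carbene. It reasoned that the oxygen on C5 should push the occupied orbital of the alkyne toward that empty orbital, and that this should ease the addition. The forecaster concluded that a moderate barrier would remain above the complex.

The same substituents should decide the two lengths. The forecaster reasoned that electron density would build up on C7. It expected the electrophilic carbene to attack C7, where the occupied orbital should have its largest lobe. It thought the phenyl ring on C7 would reinforce this (probably a mistake, as a phenyl ring tends to direct an electrophile to the far carbon of an alkyne, here C5). So it expected C3-C7 to be the shorter bond at the saddle point and C3-C5 the longer one. The forecaster concluded that both bonds would still be long and that the alkyne would have bent only a little. It expected an early transition state.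

I leave that reasoning there and open the calculation. Lengths come first, and I take one bond at a time. The optimised saddle point has C3-C5 measuring 2.15 Å at the transition state. The forecast of 2.65 Å for C3-C5 came out 0.50 Å too long.

Now the other forming bond. The same structure has C3-C7 measuring 2.59 Å. The forecast of 2.25 Å for C3-C7 came out 0.34 Å too short.

I need a scale for these distances, and the ring supplies it: C3-C5 measuring 1.44 Å at the product end of the path and C3-C7 measuring 1.46 Å.

How far have the bonds come? I fix the measure before I answer. By bond order is meant the Wiberg bond order in the IAO basis, by charge the IAO charge, at B3LYP-D3(BJ)/def2-SVP. The saddle point carries a C3-C5 bond order of 0.27 at the transition state and a C3-C7 bond order of 0.19. Between the alkyne carbons sits a C5-C7 bond order of 2.36. On the carbene carbon I find an F2-C3 bond order of 1.09 and a C3-F6 bond order of 1.08. C3-C5 has covered 24% of the way to its product bond order. C3-C7 has covered 16% of the way to its product bond order. On average the two forming bonds stand at 20% of their change in bond order. The blind forecast that the transition state would be early holds: the transition state is early.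

What does the path look like? The path runs in two stages through a single transition state, with no minimum between them. Along the path C3-C7 lags behind C3-C5. The calculation also assigns a synchronicity of 0.80 at the transition state.

Next I turn to the orbitals of the separate partners. The gap from the HOMO of partner B to the LUMO of partner A at B3LYP-D3(BJ)/def2-SVP, 3.6 eV, is smaller than the gap from the HOMO of partner A to the LUMO of partner B at B3LYP-D3(BJ)/def2-SVP, 7.3 eV. Which way has charge moved at the saddle point? Partner A has taken up 0.12 e of charge at the transition state, and partner B has given up 0.12 e of charge at the transition state.

Energies remain, so I settle the convention now. The level is ωB97M-V/def2-TZVP//B3LYP-D3(BJ)/def2-SVP in the gas phase and the energies are given in electronic energy, unless something else is named; a barrier is counted from the complex of the two partners. What does it cost to bend the partners into place? The electronic distortion energy of partner A at B3LYP-D3(BJ)/def2-SVP in the gas phase, 0.5 kcal/mol, is smaller than that of partner B, 4.4 kcal/mol. Against that cost stands an electronic interaction energy of -7.6 kcal/mol between the two distorted partners at the transition state at B3LYP-D3(BJ)/def2-SVP in the gas phase.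

I look at the end of the path before its top. The step closes with a reaction energy of -55.3 kcal/mol in electronic energy between the minima at the two ends of the path at ωB97M-V/def2-TZVP//B3LYP-D3(BJ)/def2-SVP in the gas phase.

The climb itself is the last question. On the geometries optimised at B3LYP-D3(BJ)/def2-SVP, the saddle point's and those of the minima on both sides, the barrier in electronic energy above the complex of the two partners in the gas phase comes to 2.9 kcal/mol at B3LYP-D3(BJ)/def2-SVP, 4.8 kcal/mol at M06-2X/6-31G(d), 5.4 kcal/mol at M06-2X/def2-TZVP, 6.0 kcal/mol at ωB97X-D/def2-SVP and 6.2 kcal/mol at ωB97M-V/def2-TZVP. The blind forecast of 12.0 kcal/mol for the barrier in electronic energy above the complex of the two partners at ωB97M-V/def2-TZVP//B3LYP-D3(BJ)/def2-SVP in the gas phase came out 5.8 kcal/mol too high.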